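The structure of the reactant, `[BH3-:4][O+:2]=[C:1](COC)c1ccoc1`, is best read from the carbon that reacts. C1 carries two carbon groups. One is a methoxymethyl group, in which a methylene carbon links C1 to the ether oxygen. The other is a furan ring, five-membered with one ring oxygen, bound to C1 through a ring carbon that has no bond to that ring oxygen. C1 is also joined to O2, and the bond C1-O2 is drawn double. O2 carries a formal positive charge and a single bond to B4. B4 carries a formal negative charge and three hydrogens, one of them named H4. The step as drawn is `COC[C:1](c1ccoc1)=[O+:2][BH3-:4]>>COC[C@H:1](c1ccoc1)[O:2][BH2:4]`. The step drawn here, read from left to right, is a hydride shift from boron to carbon in the Lewis adduct of a borane and a carbonyl compound. Two drawn bond changes carry the hydrogen across: H4-C1 forms and B4-H4 breaks. C1-O2 drops to a single bond, and both formal charges are gone from the drawing of the product, `[BH2:4][O:2][C@H:1](COC)c1ccoc1`. C1 there holds four different groups: the former H4, O2, the methoxymethyl group and the furan ring, and the drawing gives it one defined configuration. O2 is still bonded to B4, which now holds two hydrogens. The drawing gives neither energies nor distances; those come from the calculation.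

For the energies, what follows is electronic energy at B3LYP-D3(BJ)/def2-SVP in the gas phase wherever nothing else is named, with each barrier counted from the minimum at the reactant end of the path. For the bonds, bond orders are Wiberg bond orders in the IAO basis and charges are IAO charges. Where does the transition state lie? The transition state comes at 10% of the stretch of the path in which the bonds change. How high is the barrier of the step? The step has a barrier in electronic energy above the minimum at the reactant end of the path at B3LYP-D3(BJ)/def2-SVP in the gas phase that comes to 15.6 kcal/mol and a barrier in electronic energy above the minimum at the reactant end of the path at ωB97M-V/def2-TZVP//B3LYP-D3(BJ)/def2-SVP in the gas phase that comes to 13.3 kcal/mol. How far have the bond changes come at the transition state? Judged by how far the bond changes have come at the transition state, 12% on average (under 40% early, over 60% late), the transition state is early; the per cent of the stretch says where it lies on the way, which is another measure. Along the path the bonds change in one stage.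

The bonds to look at on the way are H4-C1 and B4-H4, which meet at H4. At 25% of the stretch of the path in which the bonds change the electronic energy at B3LYP-D3(BJ)/def2-SVP in the gas phase is 13.6 kcal/mol above the minimum at the reactant end of the path, with H4-C1 at 1.64 Å (bond order 0.27), B4-H4 at 1.31 Å (0.61). Look again at H4 and its two bonds, H4-C1 and B4-H4. At 97% of that stretch the energy is -5.3 kcal/mol, with H4-C1 at 1.12 Å (bond order 0.86), B4-H4 at 2.00 Å (0.04). At 97% of that stretch the path is not yet at its end: the energy there lies 22.2 kcal/mol above the minimum at the product end of the path. The full path has a -27.5 kcal/mol reaction energy in electronic energy between the minima at the two ends of the path at B3LYP-D3(BJ)/def2-SVP in the gas phase.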